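`C[Si:9](C)(C)[O:3]/[CH:1]=[CH:6]\[CH:7]=[N:4]\C1CC1`

What barrier does the step drawn below have, and where does that barrier stand among the steps of its class? Si9 carries three methyl groups and is bonded to O3, and O3 sits on C1. C1 is doubly bonded to C6, C6 is singly bonded to C7, and C7 is doubly bonded to N4, which carries a cyclopropyl group. The reactant is a silyl enol ether and an imine in one molecule. Drawn with labels, the reaction is `C[Si:9](C)(C)[O:3]/[CH:1]=[CH:6]\[CH:7]=[N:4]\C1CC1>>C[Si:9](C)(C)[N:4](C1CC1)/[CH:7]=[CH:6]\[CH:1]=[O:3]`. As drawn, from left to right, this step is a 1,5-shift of a silyl group from oxygen to nitrogen. N4-Si9 forms and O3-Si9 breaks. In the same step, C1-O3 rises to a double bond and C7-C6 rises to a double bond, while N4-C7 drops to a single bond and C6-C1 drops to a single bond. The product is an aldehyde at C1, and N4 now bears silicon, the cyclopropyl group and C7. Both barriers are electronic energies in the gas phase, counted from the reactant at its lowest located minimum, on geometries from B3LYP-D3(BJ)/def2-SVP. The barrier of this step: 21.0 kcal/mol at B3LYP/def2-SVP; 13.9 kcal/mol at B3LYP-D3(BJ)/def2-SVP; the move, -7.1 kcal/mol. In its class, 64 steps computed alike, the same change comes to -1.5 kcal/mol in the median and to between -4.2 kcal/mol and -0.7 kcal/mol in eight of ten: this step lies under the lower end of that span. A median move of -1.5 kcal/mol is less than the scatter around it: the allowance counts for more than the median; for a next step of this class computed alike, add the class's median to its barrier at B3LYP/def2-SVP and allow 2.7 kcal/mol either way for the barrier at B3LYP-D3(BJ)/def2-SVP: in the class itself that held for eight of ten or more of the steps. This step's own barriers, 21.0 kcal/mol at B3LYP/def2-SVP and 13.9 kcal/mol at B3LYP-D3(BJ)/def2-SVP, differ by 7.1 kcal/mol; the sum with the median, 19.5 kcal/mol, is 5.6 kcal/mol off, outside the allowance. This step belongs to the 64 steps counted.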